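`[NH:3]([c:2]1[n:1]c2c(s1)cc(cc2)-c1cnc(c(c1)NS(c1ccc(cc1)C(C)(C)C)(=O)=O)Cl)[C:6](=[O:7])[CH3:5]`

Next to the bond you asked about sit a methyl group, C5, and a carbonyl oxygen, O7, both on C6. Across from them, N3 carries H3 and C2, and C2 is the ring carbon of a benzothiazole, lying between the ring sulfur and N1. Here is the whole molecule: `[NH:3]([c:2]1[n:1]c2c(s1)cc(cc2)-c1cnc(c(c1)NS(c1ccc(cc1)C(C)(C)C)(=O)=O)Cl)[C:6](=[O:7])[CH3:5]`. So your question has a clean answer to start from. The step is a rotation about the bond from carbon to nitrogen in an N-aryl amide. Picture C6 with C5 and O7 as one end, and N3 with H3 and C2 as the other, with the ends spinning against each other about C6-N3. Past the benzothiazole, its benzene ring leads on to a chloropyridine, which carries a sulfonamide and a tert-butylphenyl group, all of it some way down the chain from the amide. The energies and structures stem from OrbMol v2 (a neural network potential).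

The drawing gives atoms and bonds, and start and end carry the same ones, which leaves the shape open. Which neighbour keeps O7 company along the way? Does the bond stretch as it turns? Does N3 stay in plane with its neighbours? Does the benzothiazole sit still while the amide moves? And what does the motion cost? Take these in order, using the numbers from the calculation. The potential approximates ωB97M-V in def2-TZVPD.

Begin with the oxygen. The side of O7 is held by C2 before the turn and by H3 after the turn. Before the turn the torsion angle O7-C6-N3-C2 is about 0°, at the transition state -60°, after the turn about 180°. The dihedral angle O7-C6-N3-H3 runs from about 180° through 81° at the transition state to about 0°. At the saddle point C2 and H3 straddle the carbonyl plane and lean toward O7.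

Now look along the axis of the motion. Before the turn C6-N3 is 1.37 Å, at the transition state 1.47 Å, after the turn 1.40 Å. C6-O7 is 1.21 Å before the turn, 1.19 Å at the transition state and 1.21 Å after the turn. At the transition state C6-C5 reads 1.49 Å; it is 1.50 Å before the turn and 1.50 Å after the turn.

Then look at the nitrogen. The angle sum at N3 is 360° before the turn, about 345° at the saddle and 360° after the turn.

Last comes the ring. The group joined through N3-C2 turns as well. The tilt about N3-C2, counted from flat, moves from about 0° through about 30° at the saddle to about 5°.

That leaves the cost, and here is the scale for it. Gas-phase electronic energy is meant, measured from the starting minimum. The turn takes a barrier of 17.7 kcal/mol. The path was followed from a single starting conformer. The end lies 4.3 kcal/mol above the start. From that end point the molecule faces a return barrier of 13.4 kcal/mol. Just one of the two ways over the top was calculated.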